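Which bonds change in the step `CC(=O)N(C)[C@H:6](C)[CH2:2][N+:9](C)(C)[O-:5]>>CC(=O)N(C)[C:6](C)=[CH2:2].C[N:9](C)[OH:5]`, what stands on each side of it, and where does this step stand in its class?

As drawn, from left to right, this step is a Cope elimination.

H6-O5 forms, H6-C6 breaks and C2-N9 breaks. H6 passes from C6 to O5. C6-C2 rises to a double bond. The reactant is one neutral molecule, an amine oxide that also holds an amide. Its nitrogen N9 carries two methyl groups, O5 and the methylene carbon C2, with a formal plus charge on N9 and a formal minus charge on O5. C2 links N9 to C6. C6 is a stereocentre as drawn: its four partners are C2, H6, a methyl group and the amide nitrogen, which itself bears a methyl group and an acetyl group. On the product side stand two neutral molecules with no formal charges. One is an enamide: C6 holds a methyl group and the amide nitrogen and is doubly bonded to C2, a terminal methylene carbon, and C6 is no stereocentre. The other is a hydroxylamine in which N9 bears two methyl groups and O5, and O5 bears the former H6.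

One set of geometries, optimised at B3LYP-D3(BJ)/def2-SVP, serves both levels; the comparison is of electronic energies in the gas phase; a reaction energy is the difference between the separate, relaxed molecules of the two sides. The reaction energy of this step is 5.3 kcal/mol at B3LYP-D3(BJ)/def2-SVP, 2.7 kcal/mol at B3LYP-D3(BJ)/def2-TZVP; that is a shift of -2.6 kcal/mol. For this class (61 counted steps), the shift has its median at -3.0 kcal/mol; -4.3 kcal/mol to -2.0 kcal/mol holds eight of ten; this step is among those counted and lies inside that span. On a further step of the class, the reaction energy at B3LYP-D3(BJ)/def2-TZVP is estimated as the one at B3LYP-D3(BJ)/def2-SVP less 3.0 kcal/mol; the margin is 1.3 kcal/mol (how far the span above reaches from its median); that margin is on the change of level alone. Worked on this step, 5.3 kcal/mol less 3.0 kcal/mol makes 2.3 kcal/mol; the value computed at B3LYP-D3(BJ)/def2-TZVP is 2.7 kcal/mol, 0.4 kcal/mol away, inside the margin.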